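`COCc1cccc[c:1]1[O:8][C:2](SC)=[S:4]`

C1 is a carbon of a benzene ring and carries O8; the ring carbon next to it carries a methoxymethyl group. O8 links C1 to C2, a thiocarbonyl carbon with a double bond to S4 and a methylthio group as its third substituent. S4 is bonded to C2 alone. Neither structure carries a formal charge.

The step as drawn: `COCc1cccc[c:1]1[O:8][C:2](SC)=[S:4]>>COCc1cccc[c:1]1[S:4][C:2](SC)=[O:8]`.

The step drawn here, read from left to right, is a 1,3 shift of an aryl group from oxygen to sulfur in O-aryl thiono compounds.

Reactant and product are isomers: one molecule on each side of the arrow, with the same atoms. C1-S4 forms and C1-O8 breaks. In the same step, O8-C2 rises to a double bond and C2-S4 drops to a single bond. The product has S4 on the ring at C1, and C2 is now a carbonyl carbon, with O8 as its carbonyl oxygen and S4 as the new link to the aryl ring.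

Gas phase, electronic energies, barriers from the reactant at its lowest located minimum; the geometries come from B3LYP-D3(BJ)/def2-SVP. This step's barrier reads 40.3 kcal/mol at B3LYP/def2-SVP and 40.7 kcal/mol at B3LYP-D3(BJ)/def2-SVP, a move by +0.4 kcal/mol. The moves of 253 steps computed alike in its class have the median -0.2 kcal/mol; the middle eight tenths reach from -0.5 kcal/mol to +0.3 kcal/mol: this step lies over the upper end of that span. A small median move, -0.2 kcal/mol: the allowance is what to mind; take the barrier at B3LYP/def2-SVP of a next step computed alike and add the median of its class; the barrier at B3LYP-D3(BJ)/def2-SVP should lie within 0.5 kcal/mol of that: it held in eight of ten or more of these steps. By themselves this step's two barriers differ by 0.4 kcal/mol; the class's median added gives a sum of 40.1 kcal/mol, 0.6 kcal/mol away: outside the allowance; here the barrier at B3LYP/def2-SVP taken as it is lies nearer than the sum. This step is one of the 253 steps counted.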